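The forecaster thought at once of a cycloaddition closing a five-membered ring. I write down what is drawn before I go further. The reaction is `C=C[C:2]#[N+:6][O-:8].CC(=O)O[CH:3]=[C:7](C)C>>C=C[C:2]1=[N:6][O:8][C@@H:3](OC(C)=O)[C:7]1(C)C`. Partner A is `C=C[C:2]#[N+:6][O-:8]`, which bears C2, N6 and O8, and partner B is `CC(=O)O[CH:3]=[C:7](C)C`, which bears C3 and C7. Two bonds form, C2-C7 and O8-C3. No bond breaks. C7 carries two methyl groups. C3 carries the acetoxy group. C2 carries a vinyl group. The product `C=CC1=NO[C@@H](OC(C)=O)C1(C)C` holds one ring of five atoms.

Now the forecast, step by step. The forecaster reasoned that the acetoxy oxygen would push density onto C7. It reasoned that C7 would then pair with C2, and that O8 would take C3. The vinyl group was expected to help the electronic match a little. The forecaster judged the two methyl groups on C7 to be the main feature, and it thought they would make the approach costly. The forecaster argued that joining two molecules in the gas phase would add its full penalty in free energy on top of the electronic barrier. That is how its guess for the barrier was built.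

For the geometry, the forecaster assumed that the carbon end of the dipole would be the better acceptor, so the carbon-carbon contact should be the tighter of the two. The methyl groups on C7 were expected to stretch C2-C7 somewhat, which should even out the difference in part. Both contacts should still be long beside finished bonds. The forecaster inferred that a strongly exergonic reaction with long forming bonds should have an early transition state.

I commit to that and turn to the computed structure. The reacting atoms form a ring of five atoms at the saddle point. I take the carbon-carbon contact. The optimised saddle point has C2-C7 measuring 2.22 Å at the transition state. The forecast of 2.25 Å for C2-C7 came out 0.03 Å too long, which counts as a hit. For scale, the path ends with C2-C7 measuring 1.53 Å at the product end of the path.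

Next the carbon-oxygen contact. Here I find O8-C3 measuring 2.34 Å at the transition state. On this distance, the forecast of 2.40 Å for O8-C3 came out 0.06 Å too long, which counts as a hit. The finished ring has O8-C3 measuring 1.42 Å at the product end of the path.

How far have the bonds come? I need a convention here: by bond order is meant the Wiberg bond order in the IAO basis, by charge the IAO charge, at B3LYP-D3(BJ)/def2-SVP. Then C2-C7 stands at 31% of its change in bond order at the transition state, and O8-C3 stands at 21% of its change in bond order. On average the two forming bonds stand at 26% of their change in bond order. As to where the saddle point lies on the path, the blind forecast that the transition state would be early holds: the saddle point is early.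

What does each molecule pay to reach this geometry? I fix the energy convention now: barriers are counted from the separated molecules; unless something else is named they are given in free energy (harmonic, 1 atm), in the gas phase, at ωB97M-V/def2-TZVP//B3LYP-D3(BJ)/def2-SVP. In the calculation, the 21.1 kcal/mol of electronic energy to distort partner A, the 7.7 kcal/mol of electronic energy to distort partner B and the electronic interaction energy of -16.3 kcal/mol between them add up to the barrier of 12.5 kcal/mol in electronic energy above the separated molecules at B3LYP-D3(BJ)/def2-SVP in the gas phase.

What lies at the far end? The calculation finds a reaction energy in free energy (harmonic, 1 atm) between the separate, relaxed molecules of the two sides at ωB97M-V/def2-TZVP//B3LYP-D3(BJ)/def2-SVP in the gas phase that comes to -33.4 kcal/mol.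

Now the height of the climb itself. The two molecules face a 31.3 kcal/mol barrier in free energy (harmonic, 1 atm) above the separated molecules at ωB97M-V/def2-TZVP//B3LYP-D3(BJ)/def2-SVP in the gas phase. The blind forecast of 27.0 kcal/mol for the barrier in free energy (harmonic, 1 atm) above the separated molecules at ωB97M-V/def2-TZVP//B3LYP-D3(BJ)/def2-SVP in the gas phase came out 4.3 kcal/mol too low.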